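What sits next to the reacting atoms? One molecule is `O=c1o[cH:9][cH:5][cH:4][cH:1]1`, a six-membered ring with one oxygen in it and a carbonyl group beside that oxygen. There, C1 has the carbonyl carbon as its neighbour, C9 has the ring oxygen, and each carries one hydrogen. The other molecule is `CC(C)[C:3](C)=[CH2:2]`: C2 is a methylene end, and C3 bears a methyl group and an isopropyl group. On the product side stands one molecule, `CC(C)[C@:3]1(C)[C@@H:9]2OC(=O)[C@@H:1]([CH:4]=[CH:5]2)[CH2:2]1`. As drawn, from left to right, this step is a Diels-Alder reaction of a 2-pyrone with an alkene.

Which bonds are new on the product side? You find two, C1-C2 and C9-C3. Which are gone? As drawn, no pair of atoms loses its bond. Write the pyrone ring with alternating bonds, and C1-C4 and C5-C9 are double; each drops to a single bond in the product, and C4-C5 rises to a double bond. C2-C3 drops to a single bond. What surrounds the reacting atoms now? C3 has four carbon neighbours: its methyl group, its isopropyl group, C2 and C9. C1 and C9 are linked by three bridges: C4-C5, C2-C3, and the carbonyl carbon with the ring oxygen.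

The comparison is of electronic energies in the gas phase; each reaction energy is taken between the separate, relaxed molecules of the two sides; only the level of the energy changes: the geometries are those of B3LYP-D3(BJ)/def2-SVP. This step's reaction energy reads -23.2 kcal/mol at B3LYP-D3(BJ)/def2-SVP and -16.2 kcal/mol at B3LYP-D3(BJ)/def2-TZVP; the shift is +7.0 kcal/mol. Over 317 counted steps of this class, the shift has a median of +7.0 kcal/mol, eight of ten from +6.2 kcal/mol to +8.4 kcal/mol; this step, one of those counted, lies inside that span. On a further step of the class, add 7.0 kcal/mol to its reaction energy at B3LYP-D3(BJ)/def2-SVP to estimate the one at B3LYP-D3(BJ)/def2-TZVP; the margin is 1.4 kcal/mol (how far the span above reaches from its median); that margin is on the change of level alone. On this step -23.2 kcal/mol plus 7.0 kcal/mol gives -16.2 kcal/mol, which is the value computed at B3LYP-D3(BJ)/def2-TZVP to the tenth. On the same geometries the more reliable ωB97M-V/def2-TZVP gives this step a reaction energy of -28.7 kcal/mol.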